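At the reactant end of the path two separate molecules lie side by side in a complex. One is `C[C:6]1=[C:4]=[CH:7]1`, a three-membered carbon ring in which C4 is drawn with a double bond to C6 and another to C7; C6 carries a methyl group and C7 a hydrogen. The other is `C[CH:1]1N[CH2:3]1`, a three-membered ring made of nitrogen, the methyl-bearing carbon C1 and the methylene carbon C3. The product `C[C:6]1=[CH:7][C:4]12[CH2:3]N[CH:1]2C` is a spiro compound. C4 has become the shared atom of two rings: the carbon ring it already belonged to, and a four-membered ring that runs from C4 through C3, nitrogen and C1.

Reading the drawn structures against each other gives the list of changes. C1-C4 forms and C3-C4 forms, so C4 takes up both carbons of the nitrogen ring. C1-C3 breaks, and C4 is thereby inserted between the two atoms it used to join. Within the carbon ring, C6-C4 drops to a single bond and C7-C4 drops to a single bond, while C6-C7 rises to a double bond. Both carbon-nitrogen bonds are drawn unchanged.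

Three questions remain open. Do the bonds change in a single sweep, or in separate phases? Which of the two new bonds to C4 has come further at the transition state? And where on the path does that transition state lie, and how high?

Two conventions are needed for what comes next: the bond orders are of Wiberg's kind, in the IAO basis and the charges are IAO charges; and unless something else is named, an energy here is an electronic energy at B3LYP-D3(BJ)/def2-SVP in the gas phase, and a barrier is counted from the complex of the two partners.

The place to look at the start of the stretch is the pair of contacts from C4 to the nitrogen ring, beside the ring bond that is to be given up: at 1% of the stretch of the path in which the bonds change the electronic energy at B3LYP-D3(BJ)/def2-SVP in the gas phase is 17.7 kcal/mol above the complex of the two partners, with C1-C4 at 2.37 Å (bond order 0.07), C3-C4 at 2.59 Å (0.04), C1-C3 at 1.50 Å (0.95). The same three distances are worth reading again further on, where C4 stands closer to both carbons, and in the calculation at 48% of that stretch the energy is 52.4 kcal/mol, with C1-C4 at 1.85 Å (bond order 0.46), C3-C4 at 2.25 Å (0.31), C1-C3 at 1.68 Å (0.64).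

On the manner of the change, along the path the bonds change in one stage. For the individual bonds, C1-C4 reaches half of its change at 50% of the stretch of the path in which the bonds change, whereas C3-C4 reaches half of its change at 60% of that stretch. The bond being given up has its own mark, for C1-C3 reaches half of its change at 58% of that stretch.

As to location, the transition state comes at 61% of that stretch, and judged by how far the bond changes have come, the transition state is central. The question about the two new bonds is settled there as well: C1-C4 is further along than C3-C4 at the transition state.

What remains is the height of the saddle point. The path itself yields a barrier in electronic energy above the complex of the two partners at B3LYP-D3(BJ)/def2-SVP in the gas phase that comes to 56.7 kcal/mol. A single-point energy on the same geometries gives a barrier in electronic energy above the complex of the two partners at ωB97M-V/def2-TZVP//B3LYP-D3(BJ)/def2-SVP in the gas phase that comes to 61.9 kcal/mol.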